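The bonds to be made and broken stand in the labels of `C=[N:8]C(C)=[CH2:1]>>[H]/[C-:1]=C(\C)[NH+:8]=C`: N8-H1 forms and C1-H1 breaks. Sorted by what happens to the bonds, this step stands with steps that start from one molecule, from two public data sets, recomputed at one level, in which likewise a hydrogen-nitrogen bond forms and a carbon-hydrogen bond breaks. For the class it counts which bonds change and which of them share an atom, nothing else in the molecule; no member has more than 9 non-hydrogen atoms.

What is the starting molecule? It is an open chain of four heavy atoms with a methyl branch: a methylene carbon double-bonded to N8, then N8 single-bonded to a central carbon, then that central carbon double-bonded to C1. The central carbon also bears the methyl group. No atom of this molecule carries a formal charge.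

What sits at the reacting atoms? C1 is a terminal carbon: it bears H1, a second hydrogen and the double bond to the central carbon. N8 bears no hydrogen in the reactant; its neighbours are the methylene carbon and the central carbon. C1 and N8 share no bond with each other. The central carbon stands between them, so H1 ends on the other neighbour of that carbon.

What is new in the product? The new bond is N8-H1, and N8 now bears the former H1 and a formal positive charge. C1 now bears one hydrogen and a formal negative charge.

The two barriers are taken from the minimum at the reactant end of the path; one level serves throughout, B3LYP-D3(BJ)/def2-SVP in the gas phase, for geometries and harmonic frequencies too; in this class one molecule passes through the saddle point. The zero-point energy is the vibrational energy left at absolute zero; the saddle point's share less the starting point's is added to the electronic barrier. The electronic barrier of this step, 65.2 kcal/mol, becomes 61.8 kcal/mol with zero-point energy: the correction amounts to -3.4 kcal/mol. Among 197 steps of this class the correction runs from -4.3 kcal/mol to -3.2 kcal/mol in four cases of five, with -3.7 kcal/mol as its median; the step told here lies inside that range. For a further step of the class: its electronic barrier less 3.7 kcal/mol, margin 0.6 kcal/mol: enough in at least four of five counted steps. The rule's answer for this step is 61.5 kcal/mol, the calculated barrier 61.8 kcal/mol; they part by 0.3 kcal/mol: inside the margin.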